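`C[C@:7]12[CH:10]=[CH:11][C@H:5]([CH2:8][CH2:3]1)[C:9](C(F)(F)F)=[C:4]2[N+](=O)[O-]`

As drawn, a methyl group sits on C7 and a hydrogen on C5, and of the atoms next to them C4 bears a nitro group and C9 a trifluoromethyl group: `C[C@:7]12[CH:10]=[CH:11][C@H:5]([CH2:8][CH2:3]1)[C:9](C(F)(F)F)=[C:4]2[N+](=O)[O-]>>C[c:7]1[cH:10][cH:11][cH:5][c:9](C(F)(F)F)[c:4]1[N+](=O)[O-].[CH2:8]=[CH2:3]`. The step drawn here, read from left to right, is a retro-Diels-Alder loss of an alkene from a bicyclooctadiene to an arene. The reactant `C[C@:7]12[CH:10]=[CH:11][C@H:5]([CH2:8][CH2:3]1)[C:9](C(F)(F)F)=[C:4]2[N+](=O)[O-]` has C7 and C5 as its bridgeheads, and three bridges of two carbons each span them. One bridge holds the double bond C10-C11, with a hydrogen on each of its carbons. A second bridge holds the double bond C9-C4, with C4 joined to C7 and C9 joined to C5. The third bridge consists of the methylene carbons C3 and C8, with C3 joined to C7 and C8 joined to C5. C7 and C5 are the stereocentres drawn in the reactant, and the product side has none. Two molecules stand on the product side. C7-C3 and C5-C8 are gone, and the unit of C8 and C3 leaves as ethene `[CH2:8]=[CH2:3]`, in which C8-C3 rises to a double bond. The other product is the arene `C[c:7]1[cH:10][cH:11][cH:5][c:9](C(F)(F)F)[c:4]1[N+](=O)[O-]`, whose ring runs C7, C10, C11, C5, C9, C4. No bond joins two atoms that were unbonded in the reactant. C7 and C5 each have three ring neighbours in the reactant and two in the arene. C7-C10, C7-C4, C11-C5 and C5-C9, single in the reactant, and C10-C11 and C9-C4, double in the reactant, are all bonds of the arene ring. One set of geometries, optimised at B3LYP-D3(BJ)/def2-SVP, serves both levels; all energies are electronic energies in the gas phase; each reaction energy is taken between the separate, relaxed molecules of the two sides. The reaction energy of this step is 0.7 kcal/mol at B3LYP-D3(BJ)/def2-SVP, -5.3 kcal/mol at B3LYP-D3(BJ)/def2-TZVP; that is a shift of -6.0 kcal/mol; so the reaction energy changes sign with the level. Over 174 counted steps of this class, the shift has its median at -6.1 kcal/mol; -6.5 kcal/mol to -5.8 kcal/mol holds eight of ten; among those counted, this step lies inside that span. Given a further step of the class, take 6.1 kcal/mol off the value at B3LYP-D3(BJ)/def2-SVP, and the result estimates that step's reaction energy at B3LYP-D3(BJ)/def2-TZVP, allowing 0.4 kcal/mol, as far as that span reaches from the median; the margin tells how well the one level can stand in for the other in this class, not how accurate either is. For this step the rule yields 0.7 kcal/mol less 6.1 kcal/mol, that is -5.4 kcal/mol; the calculation at B3LYP-D3(BJ)/def2-TZVP has -5.3 kcal/mol, a gap of 0.1 kcal/mol, inside the margin; without the median shift the two values lie 6.0 kcal/mol apart. This step's reaction energy is better taken from ωB97M-V/def2-TZVP, which on the same geometries gives +4.6 kcal/mol. In electronic energy the step is therefore uphill, not downhill.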